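Problem. The aldehyde `O=CCC1CC1` can fall apart in one step into a cyclopropene and an enol: `C1[CH2:3][CH:1]1[CH2:6][CH:9]=[O:4]>>C1[CH:3]=[CH:1]1.[OH:4][CH:9]=[CH2:6]`. How high is the barrier above the reactant, and where between the two sides does the transition state lie? The answer is wanted in the following convention. The data set of Grambow, Pattanaik and Green gives the saddle point and the energies at B97-D3/def2-mSVP: electronic energies with zero-point energy in the gas phase, each side as the set optimised it, the molecules of a side together as one complex. Ours, at B3LYP-D3(BJ)/def2-SVP on the set's geometries, are the bond orders (Wiberg, IAO basis), the IAO charges and any energy named at that level. The set checked that the motion of the imaginary mode fits the bonds that change, and it reports no path followed down from the saddle point.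

Solution. Read the structures. In the reactant, ring carbon C1 carries a side chain: the methylene C6, then the aldehyde carbon C9 with its oxygen O4. The neighbouring ring carbon C3 holds the hydrogen H3. In the products, the former H3 sits on O4, and the side chain is bonded to the ring nowhere. So O4-H3 forms, while C3-H3 breaks and C6-C1 breaks. The bond C1-C3 rises to a double bond inside the three-membered ring, C9-C6 rises to a double bond in the enol, and O4-C9 drops to a single bond. The atoms O4, H3, C3, C1, C6 and C9 close a loop, and the reacting atoms form a ring of six at the transition state.

What does that ring look like? The optimised saddle point has O4-H3 at 1.08 Å and C3-H3 at 1.60 Å and C6-C1 at 2.35 Å at the transition state. For scale, the reactant shows C3-H3 at 1.09 Å in the reactant and C6-C1 at 1.51 Å.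

How far has each bond come? By bond order, O4-H3 stands at 76% of its change in bond order at the transition state, and C3-H3 stands at 78% of its change in bond order. For the carbon-carbon bond, C6-C1 stands at 75% of its change in bond order. On the hydrogen's two bonds: C3-H3 and O4-H3 are about equally far along at the transition state. Do all the changes keep the same pace? The calculation finds a synchronicity of 0.99 at the transition state.

Where does the saddle point lie between the two sides? On that question, the saddle point is late.

What does the products' side cost in energy? The computed result is a reaction energy that comes to 54.5 kcal/mol. How high is the climb? The step has a 62.9 kcal/mol barrier above the reactant. For the way back there is a reverse barrier of 8.3 kcal/mol above the products' complex.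

Answer: a barrier of 62.9 kcal/mol above the reactant at B97-D3/def2-mSVP; a late transition state.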